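The diene `C[C:4]1=[CH:9][CH:2]=[CH:7]C1` is a five-membered ring with two conjugated double bonds. Its termini are unlike: C4 bears a methyl group, whereas C7 bears a hydrogen atom, and both are joined to the ring's methylene carbon. The partner `N#C[CH:8]=[CH2:3]` is unsymmetrical as well: C8 carries the cyano group and C3 is a methylene end. In every combination of the two molecules the same things happen within the diene and the alkene. C4-C9 and C2-C7 drop to single bonds, C9-C2 rises to a double bond, and the alkene bond between C3 and C8 drops to a single bond. Two new carbon-carbon bonds close a bicyclic product, and the reacting atoms form a ring of six atoms at the transition state.

The fork lies in which end meets which. In the ortho pairing the methyl-bearing C4 is joined to the cyano-bearing C8, C4-C8 forms, and C7-C3 forms beside it. In the meta pairing the partners are exchanged: C4-C3 forms and C7-C8 forms. Each pairing has an endo and an exo transition state, which gives four paths: endo ortho to `C[C@]12C=C[C@H](C[C@@H]1C#N)C2`, exo meta to `C[C@]12C=C[C@H](C1)[C@H](C#N)C2`, exo ortho to `C[C@@]12C=C[C@@H](C[C@@H]1C#N)C2` and endo meta to `C[C@]12C=C[C@H](C1)[C@@H](C#N)C2`. Three questions are open. How evenly do the two new bonds close in each path? How far along the way does each transition state lie? How high is each barrier?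

Geometry comes first. In the optimised saddle point of the first path, C4-C8 at the transition state of the endo ortho path, 2.41 Å, is longer than C7-C3, 2.09 Å. For the exo meta path the calculation finds that C4-C3 at the transition state of the exo meta path, 2.12 Å, is shorter than C7-C8, 2.34 Å. In the third path, C7-C3 at the transition state of the exo ortho path, 2.03 Å, is shorter than C4-C8, 2.53 Å. The fourth saddle point shows lengths of 2.13 Å for C4-C3 and 2.33 Å for C7-C8 at the transition state of the endo meta path.

Distances are one measure of progress and bond orders are another; the bond orders are of Wiberg's kind, in the IAO basis, at B3LYP-D3(BJ)/def2-SVP. Which of the two new bonds has come further in the ortho pairing? By this measure C7-C3 is further along than C4-C8 at the transition state of the endo ortho path, and likewise C7-C3 is further along than C4-C8 at the transition state of the exo ortho path. How evenly the changes are spread over all reacting bonds is expressed by the synchronicity, and the four paths stand in rising order of the synchronicity at the transition state: the exo ortho path, 0.68; the endo ortho path, 0.76; the endo meta path, 0.84, and the exo meta path, 0.84, about the same. Where along the way do the saddle points sit? As computed, the two forming bonds have made 37% of their change in bond order on average at the transition state of the endo ortho path, and the two forming bonds have made 38% of their change in bond order on average at the transition state of the exo meta path. By the same count the transition state is early in all four paths.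

Now the energies, for which a convention is needed: what follows is electronic energy at ωB97M-V/def2-TZVP on geometries from B3LYP-D3(BJ)/def2-SVP in the gas phase wherever nothing else is named, with each barrier counted from the separated molecules. The endo ortho path has a 12.8 kcal/mol barrier in electronic energy above the separated molecules at ωB97M-V/def2-TZVP//B3LYP-D3(BJ)/def2-SVP in the gas phase on the endo ortho path. The exo meta path comes to a 13.7 kcal/mol barrier in electronic energy above the separated molecules at ωB97M-V/def2-TZVP//B3LYP-D3(BJ)/def2-SVP in the gas phase on the exo meta path. The exo ortho path shows a 12.4 kcal/mol barrier in electronic energy above the separated molecules at ωB97M-V/def2-TZVP//B3LYP-D3(BJ)/def2-SVP in the gas phase on the exo ortho path. The endo meta path has a 13.9 kcal/mol barrier in electronic energy above the separated molecules at ωB97M-V/def2-TZVP//B3LYP-D3(BJ)/def2-SVP in the gas phase on the endo meta path. Over the four values the calculation gives a range of 1.5 kcal/mol between the lowest and the highest value of the barrier in electronic energy above the separated molecules at ωB97M-V/def2-TZVP//B3LYP-D3(BJ)/def2-SVP in the gas phase in the series.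

What does a change of pairing do when the exo shape is kept? Here going from the exo ortho path to the exo meta path raises the barrier in electronic energy above the separated molecules at ωB97M-V/def2-TZVP//B3LYP-D3(BJ)/def2-SVP in the gas phase by 1.3 kcal/mol, from 12.4 kcal/mol to 13.7 kcal/mol. When both pairing and shape are changed, going from the endo meta path to the exo ortho path lowers the barrier in electronic energy above the separated molecules at ωB97M-V/def2-TZVP//B3LYP-D3(BJ)/def2-SVP in the gas phase by 1.5 kcal/mol, from 13.9 kcal/mol to 12.4 kcal/mol. Do the products tell the paths apart? The four stand in rising order of the reaction energy in electronic energy between the separate, relaxed molecules of the two sides at ωB97M-V/def2-TZVP//B3LYP-D3(BJ)/def2-SVP in the gas phase: the endo ortho path, -32.2 kcal/mol, and the exo ortho path, -32.0 kcal/mol, and the exo meta path, -31.7 kcal/mol, and the endo meta path, -31.6 kcal/mol, about the same.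

There remains the pair that makes the same two bonds and differs only in endo against exo. For these, the barrier in electronic energy above the separated molecules at ωB97M-V/def2-TZVP//B3LYP-D3(BJ)/def2-SVP in the gas phase of the endo ortho path and that of the exo ortho path lie 0.4 kcal/mol apart, which counts as about the same. As to a verdict, the exo ortho path and the endo ortho path lie too close to name a winner.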